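`c1cc[n:2]c(C2CCC2)c1.[CH2:3]1[O:7][O:4]1`

N2-O7 has to be made and O7-O4 and O7-C3 have to be broken in `c1cc[n:2]c(C2CCC2)c1.[CH2:3]1[O:7][O:4]1>>c1cc[n+:2]([O-:7])c(C2CCC2)c1.[CH2:3]=[O:4]`. The step drawn here, read from left to right, is an oxidation of a pyridine at nitrogen to its N-oxide by a dioxirane. The pyridine `c1ccc(C2CCC2)[n:2]c1` has one ring nitrogen, N2, and its two neighbours are ring carbons. One of these carbons carries a hydrogen; the other carries a cyclobutyl group, a saturated four-membered carbon ring joined through one of its own ring carbons. The dioxirane `[CH2:3]1[O:7][O:4]1` is a three-membered ring of C3, O7 and O4. C3 is a methylene carbon, and each oxygen is bonded to C3 and to the other oxygen. No atom of either reactant carries a formal charge in the drawing. O7 passes from that three-membered ring to N2. On the product side, `[O-:7][n+:2]1ccccc1C1CCC1` holds O7 as a terminal oxygen whose one bond goes to N2; the drawing gives N2 a formal positive charge and O7 a formal negative charge. The other product, formaldehyde `[CH2:3]=[O:4]`, consists of the methylene carbon C3 and O4. O4-C3 rises to a double bond. The energies are electronic, in the gas phase; reaction energies are differences between the separate, relaxed molecules of the two sides; the geometries come from B3LYP-D3(BJ)/def2-SVP and stay the same at both levels. For this step the calculation gives a reaction energy of -33.8 kcal/mol at B3LYP/def2-SVP and of -35.3 kcal/mol at B3LYP-D3(BJ)/def2-SVP; that is a shift of -1.5 kcal/mol. Within the class, over 36 counted steps, the median shift is -0.7 kcal/mol, with eight of ten between -1.3 kcal/mol and -0.3 kcal/mol; this step, not one of those counted, lies under that span. With a further step of this class in hand, the class's rule gives that step's reaction energy at B3LYP-D3(BJ)/def2-SVP as the one at B3LYP/def2-SVP less 0.7 kcal/mol, usually to within 0.6 kcal/mol, that span's farthest reach from its median; it is the shift's spread that the margin measures: how near either level comes to the true value is another matter; 0.6 kcal/mol of margin on a median of 0.7 kcal/mol is more than half: what carries to a further step is the direction of the shift more than its size. This step by the rule: -33.8 kcal/mol less 0.7 kcal/mol comes to -34.5 kcal/mol; the calculation at B3LYP-D3(BJ)/def2-SVP has -35.3 kcal/mol, a gap of 0.8 kcal/mol, outside the margin; the rule aside, 1.5 kcal/mol separates the value at B3LYP/def2-SVP from the value at B3LYP-D3(BJ)/def2-SVP.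

How often such an estimate holds was counted on some computed cases of the class; for further cases it may hold less often.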